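`[CH:9]#[N+:7][CH2-:1].CO/[CH:2]=[CH:8]/C`

Two bonds have to be made, C9-C8 and C1-C2, and no bond of either partner has to be broken. The three-atom partner `[CH:9]#[N+:7][CH2-:1]` carries C9 and C1 at its two ends, joined through N7, which is drawn with a positive formal charge beside the negative one on the methylene carbon C1. The alkene partner `CO/[CH:2]=[CH:8]/C` offers C2, which bears the methoxy group, and C8, which bears the methyl group. When C9-C8 forms and C1-C2 forms, the atoms C1, N7, C9, C8 and C2 are linked in a circle, so the product `CO[C@H:2]1[CH2:1][N:7]=[CH:9][C@@H:8]1C` contains a five-membered ring. In the drawn product C8-C2 drops to a single bond, C9-N7 drops from a triple to a double bond, and the formal charges are gone. C2 and C8 have become stereocentres that carry the methoxy and methyl groups.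

The saddle point of this step, and the minima on both sides of it, were optimised at B3LYP-D3(BJ)/def2-SVP in the gas phase; each other level enters as a single point on those structures. Two questions are open. By how much does the barrier of this one step differ when the energy is evaluated at another level? And what does the barrier amount to at each of the three levels?

An energy needs its convention: energies are given in electronic energy at B3LYP-D3(BJ)/def2-SVP in the gas phase, unless something else is named, and a barrier is counted from the separated molecules.

The shifts are taken in turn, beginning with the level that has the double-zeta basis set. Set against B3LYP-D3(BJ)/def2-SVP, M06-2X/6-31G(d)//B3LYP-D3(BJ)/def2-SVP moves the barrier, counted from the separated molecules, by 0.0 kcal/mol, which counts as about the same, both in electronic energy in the gas phase. Next comes the level with the triple-zeta basis set and diffuse functions. Set against B3LYP-D3(BJ)/def2-SVP, ωB97X-D/6-311+G(d,p)//B3LYP-D3(BJ)/def2-SVP raises the barrier, counted from the separated molecules, by 2.6 kcal/mol, both in electronic energy in the gas phase.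

With the shifts stated, the barriers themselves are given in the same order of levels: with the saddle point and the minima on both sides kept as optimised at B3LYP-D3(BJ)/def2-SVP, the barrier in electronic energy above the separated molecules in the gas phase comes to 10.6 kcal/mol at B3LYP-D3(BJ)/def2-SVP, 10.6 kcal/mol at M06-2X/6-31G(d) and 13.2 kcal/mol at ωB97X-D/6-311+G(d,p).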